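In `[CH2-:7][N+:3]#[C:2]c1ccc(F)cc1`, a fluorophenyl ring sits on C2, with the fluorine para to C2. N3 stands between C2 and the methylene end C7. As drawn, N3 bears a formal positive charge and C7 a formal negative charge. In `[CH:9]#[C:4]c1ncco1`, an oxazole ring sits on C4, attached through the ring carbon between its oxygen and its nitrogen, and C9 is the terminal alkyne carbon with its one hydrogen. Drawn with labels, the step is `Fc1ccc([C:2]#[N+:3][CH2-:7])cc1.c1coc([C:4]#[CH:9])n1>>Fc1ccc([C:2]2=[N:3][CH2:7][CH:9]=[C:4]2c2ncco2)cc1`. The step drawn here, read from left to right, is a 1,3-dipolar cycloaddition of a nitrile ylide to an alkyne. Two bonds form, C2-C4 and C7-C9, and each joins a carbon of one partner to a carbon of the other. The product `Fc1ccc([C:2]2=[N:3][CH2:7][CH:9]=[C:4]2c2ncco2)cc1` holds a new five-membered ring. Its atoms in sequence are C2, N3, C7, C9 and C4. This connectivity puts the fluorophenyl and oxazole rings on the neighbouring carbons C2 and C4, and leaves C7 and C9 as the neighbours that bear hydrogens. C4-C9, a triple bond as drawn in the alkyne, stands as a double bond in the product, and so does C2-N3, a triple bond as drawn in the nitrile ylide.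

The drawings say nothing on energies or on the path between the two sides. For the energies that come next, unless something else is named, an energy here is an electronic energy at B3LYP-D3(BJ)/def2-SVP in the gas phase, and a barrier is counted from the complex of the two partners. For the bonds, bond orders are Wiberg bond orders in the IAO basis and charges are IAO charges. With C2-C4 and C7-C9 as the distances to watch, at 2% of the stretch of the path in which the bonds change the electronic energy at B3LYP-D3(BJ)/def2-SVP in the gas phase is 5.4 kcal/mol above the complex of the two partners, with C2-C4 at 2.76 Å (bond order 0.05), C7-C9 at 2.83 Å (0.07).

How high is the barrier of the step? The calculation gives a barrier of 8.3 kcal/mol in electronic energy above the complex of the two partners at B3LYP-D3(BJ)/def2-SVP in the gas phase. Beside it stands a barrier of 9.4 kcal/mol in electronic energy above the complex of the two partners at ωB97M-V/def2-TZVP//B3LYP-D3(BJ)/def2-SVP in the gas phase.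

Where does the transition state lie on the path? The transition state lies at 27% of the stretch of the path in which the bonds change. How far have the two forming bonds come there? The two forming bonds have made 18% of their change in bond order at the transition state, on average: by that measure (under 40% early, over 60% late) it is early; where it lies on the way, in per cent of the stretch, is another measure. The path has a single stage.

Back at C2-C4 and C7-C9, at 50% of the stretch of the path in which the bonds change the electronic energy at B3LYP-D3(BJ)/def2-SVP in the gas phase is 1.6 kcal/mol below the complex of the two partners, with C2-C4 at 2.33 Å (bond order 0.41), C7-C9 at 2.04 Å (0.61). At 50% of that stretch the path is not yet at its end: the energy there lies 85.2 kcal/mol above the minimum at the product end of the path. The step as a whole has a reaction energy of -86.8 kcal/mol in electronic energy between the minima at the two ends of the path at B3LYP-D3(BJ)/def2-SVP in the gas phase.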